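Bond bookkeeping for `C[Si](C)(C)c1ccc[c:9]([N:8]=[N+:4]=[N-:7])[n:2]1>>C[Si](C)(C)c1ccc[c:9]2[n:8][n:4][n:7][n:2]12`: N2-N7 is the one bond to make, and the list of bonds to break is empty. As drawn, from left to right, this step is an azide-tetrazole ring closure. The reactant is a pyridine ring with two substituents, one on each carbon flanking the ring nitrogen N2. C9 carries the azide chain: N8 is the atom bonded to C9, N4 is the middle atom with the formal plus charge, and N7 is the terminal atom with the formal minus charge. The other flanking carbon carries the trimethylsilyl group. N2 starts out formally neutral, with two ring carbons as its neighbours. The new N2-N7 bond closes a five-membered ring of C9, N8, N4, N7 and N2, fused to the six-membered ring along the edge shared by C9 and N2. N2 now bears three ring bonds, the one to N7 being the new one, and the product is drawn with formal charges gone. C9-N8, a single bond in the azide, gains double-bond character in the new ring. Geometries from B3LYP-D3(BJ)/def2-SVP; on them electronic energies in the gas phase, barriers from the reactant at its lowest located minimum. From M06-2X/def2-TZVP to ωB97M-V/def2-TZVP this step's barrier goes from 21.5 kcal/mol to 18.2 kcal/mol: by -3.3 kcal/mol. Computed alike, 430 steps of its class show a median move of -3.4 kcal/mol; the middle eight tenths reach from -3.6 kcal/mol to -2.9 kcal/mol: this step lies inside that span. For a next step computed alike, put the ωB97M-V/def2-TZVP barrier at the M06-2X/def2-TZVP barrier plus the class's median, allowance 0.5 kcal/mol: in the class itself that held for eight of ten or more of the steps. With no median added, this step's two barriers, 21.5 kcal/mol and 18.2 kcal/mol, are 3.3 kcal/mol apart; once the median is added the distance is 0.1 kcal/mol (the sum: 18.1 kcal/mol): within the allowance. This step is itself among the 430 steps counted.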